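Start with me at the reactant end of the path, where every bond is still as you see it on the left of this scheme: `Fc1c(F)c(F)c([N:8]=[N+:5]=[N-:9])c(F)c1F.CC(=O)[C:3]#[CH:7]>>CC(=O)[c:3]1[n:9][n:5][n:8](-c2c(F)c(F)c(F)c(F)c2F)[cH:7]1`. Take the first partner, `[N-:9]=[N+:5]=[N:8]c1c(F)c(F)c(F)c(F)c1F`. It is a benzene ring carrying five fluorine atoms, and on the sixth ring carbon sits a chain of three nitrogen atoms, which the labels call N8, N5 and N9. N8 is the atom bonded to the ring, N5 is the middle atom with the formal positive charge, and N9 is the terminal atom with the formal negative charge. Now the other partner, `[CH:7]#[C:3]C(C)=O`. Its triple bond joins C3 and C7; C3 carries the acetyl group, and C7 carries a hydrogen atom.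

Compare the right-hand side of the scheme, and you can read off what has to happen. Two bonds form, N8-C7 and N9-C3, so the nitrogen chain and the two alkyne carbons close a ring. The product, `CC(=O)[c:3]1[cH:7][n:8](-c2c(F)c(F)c(F)c(F)c2F)[n:5][n:9]1`, has a five-membered ring of three nitrogen atoms and two carbon atoms. The fluorinated ring stays on N8, the acetyl group on C3, and the hydrogen atom on C7. The step drawn here, read from left to right, is a 1,3-dipolar cycloaddition of an azide to an alkyne.

You now have two new bonds to follow, so you need two conventions for all the numbers that come next. Unless something else is named, an energy here is an electronic energy at B3LYP-D3(BJ)/def2-SVP in the gas phase and a barrier is counted from the complex of the two partners. The bond orders are of Wiberg's kind, in the IAO basis.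

Now keep your eye on N8 and C7, and on N9 and C3: 24% of the way along the stretch of the path in which the bonds change, the electronic energy at B3LYP-D3(BJ)/def2-SVP in the gas phase lies 18.2 kcal/mol above the complex of the two partners; N8-C7 measures 2.23 Å (bond order 0.20), N9-C3 measures 2.33 Å (0.18).

Where does the transition state lie? 34% of the stretch of the path in which the bonds change lies before the transition state. The climb to that saddle point comes out as a barrier of 19.3 kcal/mol at B3LYP-D3(BJ)/def2-SVP in the gas phase, in electronic energy, above the complex of the two partners. Beside it stands a barrier of 22.9 kcal/mol at ωB97M-V/def2-TZVP//B3LYP-D3(BJ)/def2-SVP in the gas phase, in electronic energy, above the complex of the two partners.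

How far have the two forming bonds come at that saddle point? The two forming bonds have made 23% of their change in bond order at the transition state, on average: by that measure (under 40% early, over 60% late) it is early; where it lies on the way, in per cent of the stretch, is another measure. And which of N8-C7 and N9-C3 stands further on there? At the transition state, N8-C7 and N9-C3 are about equally far along. Do you see these two bonds change one after the other, or together? Along the path N9-C3 and N8-C7 change together. The path has a single stage.

Now move on along the path and read N8-C7 and N9-C3 again: 98% of the way along the stretch of the path in which the bonds change, the electronic energy at B3LYP-D3(BJ)/def2-SVP in the gas phase lies 39.9 kcal/mol below the complex of the two partners; N8-C7 measures 1.46 Å (bond order 1.15), N9-C3 measures 1.40 Å (1.25). The path goes on beyond the point at 98% of that stretch: the energy there is still 26.1 kcal/mol above the minimum at the product end of the path. The step as drawn comes with a -66.0 kcal/mol reaction energy at B3LYP-D3(BJ)/def2-SVP in the gas phase, in electronic energy, between the minima at the two ends of the path.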